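The bonds that have to be made and broken stand on the board once we write the labelled step: `[O:10]=[CH:3]c1c([nH]c2cc(OC)c(-c3ocnc3)cc21)-c1ccccc1.C/[CH:1]=[CH:5]/[N:6]1CCC[C@H]1C(=O)[OH:4]>>c1(cnco1)-c1c(cc2[nH]c(-c3ccccc3)c(c2c1)[C@H:3]([OH:10])[C@@H:1](/[CH:5]=[N+:6]1/[C@H](C(=O)[O-:4])CCC1)C)OC`. Two bonds form, C3-C1 and O10-H4, and one breaks, H4-O4. C1-C5 falls to a single bond, N6-C5 rises to a double bond, and C3-O10 becomes single. H4 is bonded to O4 in the reactant and to O10 in the product, where N6 bears a positive charge and O4 a negative one. The change drawn is an addition of a proline enamine to an aldehyde.

How high is the saddle point of this step? Does one number answer that, and if so, which one? We fix our convention: gas-phase electronic energy is meant, counted from the isolated molecules, except where stated. OrbMol v2 (a neural network potential) produced both geometries and energies. The computation shows a 2.9 kcal/mol barrier above the separated molecules, in electronic energy. A single initial conformer lies behind the barrier.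

Next we leave the bare electronic energy and turn to free energy. The treatment of low modes after Grimme gives each vibration an entropy between that of a harmonic oscillator and that of a free rotor, closer to the rotor the softer the vibration, while zero-point energy and enthalpy stay harmonic. The same saddle point then has an 18.9 kcal/mol barrier above the separated molecules, in free energy (298 K, 1 atm, low modes treated after Grimme). Between the two kinds of energy, the barrier counted from the separate molecules rises by 16.0 kcal/mol once free energy is used instead of electronic energy.

Now the zero. Our count so far stands on the isolated molecules, and the other choice is the pair that the two partners form on the reactant side, held together. What does the barrier become there? The electronic number comes to a 17.1 kcal/mol barrier above the complex of both partners, in electronic energy. The electronic barrier is 14.2 kcal/mol higher from the complex of the two partners than from the separated molecules. In free energy the same saddle point has an 18.0 kcal/mol barrier above the complex of both partners, in free energy.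

Where does the step lead? The computation returns a 4.4 kcal/mol reaction energy between the path's two minima (the zero here is the complex, not the separate molecules), in electronic energy. The potential imitates ωB97M-V with def2-TZVPD. To agree with DFT on like steps, the energy of the saddle point was lowered by three tenths of a kcal/mol. The electronic energies include no zero-point energy, and a hydrogen moves in this step.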